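`C1C[N+:2]([O-:3])=[CH:8]C1.CO/[CH:1]=[CH:9]/C`

Start with the ring of five atoms in which the bonds change, C8, N2, O3, C1 and C9, and look at the reaction as drawn: `C1C[N+:2]([O-:3])=[CH:8]C1.CO/[CH:1]=[CH:9]/C>>CO[C@H:1]1[O:3][N:2]2CCC[C@H:8]2[C@@H:9]1C`.

The step drawn here, read from left to right, is a 1,3-dipolar cycloaddition of a nitrone to an alkene.

What can you read off the structures? In `[O-:3][N+:2]1=[CH:8]CCC1`, N2 carries the positive charge, O3 the negative one, and C8 is double-bonded to N2. In `C/[CH:9]=[CH:1]/OC`, C1 bears the methoxy group, C9 bears the methyl group, and C1 and C9 share the double bond. Two bonds form, C8-C9 and O3-C1. C8-N2 drops to a single bond. C9-C1 drops to a single bond too. In the product, the new ring shares N2 and C8 with the ring that `[O-][N+]1=CCCC1` brought along. The saddle point between the two ends is exo, with methyl as the reference group.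

Now, what do you call the barrier of this saddle point? Is it one number? How far does it move when the structures stay put and the level of theory changes?

Fix the setting before any energy: the setting, unless another is named: electronic energy, ωB97M-V/def2-TZVP//B3LYP-D3(BJ)/def2-SVP, the gas phase, with a barrier measured from the separated molecules. There, this saddle point has a barrier of 12.5 kcal/mol at ωB97M-V/def2-TZVP//B3LYP-D3(BJ)/def2-SVP in the gas phase, in electronic energy, above the separated molecules.

Now set the levels side by side. Keeping the structures of the saddle point and of the minima on both sides as B3LYP-D3(BJ)/def2-SVP gave them, the barrier in electronic energy above the separated molecules in the gas phase is 7.1 kcal/mol at B3LYP-D3(BJ)/def2-SVP, 15.6 kcal/mol at B3LYP/6-31G(d), 12.8 kcal/mol at B3LYP-D3(BJ)/def2-TZVP, 9.3 kcal/mol at M06-2X/6-31G(d) and 12.5 kcal/mol at ωB97M-V/def2-TZVP.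

How far does each one stand from the level of the geometries, B3LYP-D3(BJ)/def2-SVP? For the first of the three, from B3LYP-D3(BJ)/def2-SVP to B3LYP/6-31G(d)//B3LYP-D3(BJ)/def2-SVP the barrier, counted from the separated molecules, rises by 8.5 kcal/mol; both barriers are in electronic energy in the gas phase. For the second, from B3LYP-D3(BJ)/def2-SVP to B3LYP-D3(BJ)/def2-TZVP//B3LYP-D3(BJ)/def2-SVP the barrier, counted from the separated molecules, rises by 5.7 kcal/mol; both barriers are in electronic energy in the gas phase. For the third, from B3LYP-D3(BJ)/def2-SVP to M06-2X/6-31G(d)//B3LYP-D3(BJ)/def2-SVP the barrier, counted from the separated molecules, rises by 2.2 kcal/mol; both barriers are in electronic energy in the gas phase.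

And where does the step lead? The path shows a -22.8 kcal/mol reaction energy at B3LYP-D3(BJ)/def2-SVP in the gas phase, in electronic energy, between the minima at the two ends of the path. The step has a -30.2 kcal/mol reaction energy at ωB97M-V/def2-TZVP//B3LYP-D3(BJ)/def2-SVP in the gas phase, in electronic energy, between the minima at the two ends of the path.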